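`C[C:6](=[CH2:8])[CH:5]=[C:2](N)N`

Let us draw the ring in which the bonds change: four carbons, C2, C5, C6 and C8. In the open-chain reactant `C[C:6](=[CH2:8])[CH:5]=[C:2](N)N` three links of that ring are already there. C2 is doubly bonded to C5, C5 is singly bonded to C6, and C6 is doubly bonded to the methylene carbon C8. C2 carries both amino groups, and C6 carries the methyl group. The fourth side of the ring, between C2 and C8, is open.

Now the product, `C[C:6]1=[CH:5][C:2](N)(N)[CH2:8]1`. Here the ring is closed. C2-C8 forms. C2-C5 drops to a single bond. C6-C5 rises to a double bond. C6-C8 drops to a single bond. So we go from two double bonds in a chain to one double bond in a four-membered ring, and C2 ends up with four single bonds, two of them to nitrogen. The whole reaction on the board is `C[C:6](=[CH2:8])[CH:5]=[C:2](N)N>>C[C:6]1=[CH:5][C:2](N)(N)[CH2:8]1`.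

What do we want to know? How high is the climb? Where on the way does the top lie? How far apart are C2 and C8 on the way up, and how far apart on the way down? Does the path show any halt along the way?

Before we quote anything we settle our conventions: bond orders are Wiberg bond orders in the IAO basis. For the energies, the level is B3LYP-D3(BJ)/def2-SVP in the gas phase and the energies are given in electronic energy, unless something else is named; a barrier is counted from the minimum at the reactant end of the path.

We start walking from the reactant end and keep our eyes on the open side of the ring, the gap between the carbon with the amino groups and the methylene carbon. On the reactant side of the top, the calculation finds that at 27% of the stretch of the path in which the bonds change the electronic energy at B3LYP-D3(BJ)/def2-SVP in the gas phase is 39.7 kcal/mol above the minimum at the reactant end of the path, with C2-C8 at 2.35 Å (bond order 0.27).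

Next we ask where the top is. According to the calculation, the transition state comes at 48% of the stretch of the path in which the bonds change. Counting progress by the bonds themselves, judged by how far the bond changes have come, the transition state is central. As for a halt on the way, the path has a single stage.

Then the height. For the climb the calculation gives a 44.1 kcal/mol barrier in electronic energy above the minimum at the reactant end of the path at B3LYP-D3(BJ)/def2-SVP in the gas phase. With the energy evaluated again on the same geometries, it gives a 44.3 kcal/mol barrier in electronic energy above the minimum at the reactant end of the path at ωB97M-V/def2-TZVP//B3LYP-D3(BJ)/def2-SVP in the gas phase.

Now we step over the top and walk on toward the ring. The thing to look at is still the fourth side, and what remains of the distance between its two carbons near the end of the stretch. There the calculation finds that at 99% of the stretch of the path in which the bonds change the electronic energy at B3LYP-D3(BJ)/def2-SVP in the gas phase is 27.1 kcal/mol above the minimum at the reactant end of the path, with C2-C8 at 1.71 Å (bond order 0.88).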